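`C[C:5](=[CH2:7])[CH2:9][O:3][S@@:2](=O)c1ccc(Cl)cc1`

A: Begin with the ring of five reacting atoms at the saddle point: S2, O3, C9, C5 and C7. The step as drawn is `C[C:5](=[CH2:7])[CH2:9][O:3][S@@:2](=O)c1ccc(Cl)cc1>>C[C:5]([CH2:7][S:2](=O)(c1ccc(Cl)cc1)=[O:3])=[CH2:9]`.

B: Read it off the structures. What is attached to what at the start?

A: In the reactant, S2 carries O3, a second oxygen and the chlorophenyl ring. O3 is joined to C9, C9 to C5, and C5 carries a methyl group and the double bond to C7.

B: And in the product?

A: S2 carries both oxygens, the chlorophenyl ring and C7. C7-S2 is the new bond and C9-O3 is lost. O3-S2 rises to a double bond, C5-C9 rises to a double bond and C7-C5 drops to a single bond.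

A: As drawn, from left to right, this step is a [2,3] rearrangement of an allyl sulfinate to an allyl sulfone.

B: Where was the geometry found?

A: The saddle point and the minima on both sides were optimised at B3LYP-D3(BJ)/def2-SVP. Every other level is a single point on those geometries.

B: Then three questions stand open. How high is the saddle point above the reactant at each level? How far apart do the levels put it? What reaction energy does each level give?

A: The setting comes before any number. The setting, unless another is named: electronic energy, B3LYP-D3(BJ)/def2-SVP, the gas phase, with a barrier measured from the reactant at its lowest located minimum.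

B: Take the other levels one at a time. What does each do to the barrier?

A: Going from B3LYP-D3(BJ)/def2-SVP to B3LYP/6-31G(d)//B3LYP-D3(BJ)/def2-SVP, in electronic energy in the gas phase, lowers the barrier, counted from the reactant at its lowest located minimum, by 3.1 kcal/mol.

B: The next one?

A: Going from B3LYP-D3(BJ)/def2-SVP to M06-2X/6-311+G(d,p)//B3LYP-D3(BJ)/def2-SVP, in electronic energy in the gas phase, raises the barrier, counted from the reactant at its lowest located minimum, by 6.7 kcal/mol.

B: And then?

A: Going from B3LYP-D3(BJ)/def2-SVP to PBE0-D3(BJ)/def2-TZVP//B3LYP-D3(BJ)/def2-SVP, in electronic energy in the gas phase, lowers the barrier, counted from the reactant at its lowest located minimum, by 4.5 kcal/mol.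

B: Two remain. What about the first of them?

A: Going from B3LYP-D3(BJ)/def2-SVP to ωB97M-V/def2-TZVP//B3LYP-D3(BJ)/def2-SVP, in electronic energy in the gas phase, raises the barrier, counted from the reactant at its lowest located minimum, by 1.5 kcal/mol.

B: And the last one?

A: Going from B3LYP-D3(BJ)/def2-SVP to ωB97X-D/6-311+G(d,p)//B3LYP-D3(BJ)/def2-SVP, in electronic energy in the gas phase, raises the barrier, counted from the reactant at its lowest located minimum, by 4.4 kcal/mol.

B: Now the barriers themselves, in that same order of levels.

A: The barrier in electronic energy above the reactant at its lowest located minimum in the gas phase, always with the saddle point and the minima on both sides as optimised at B3LYP-D3(BJ)/def2-SVP, comes to 36.6 kcal/mol at B3LYP-D3(BJ)/def2-SVP, 33.5 kcal/mol at B3LYP/6-31G(d), 43.3 kcal/mol at M06-2X/6-311+G(d,p), 32.1 kcal/mol at PBE0-D3(BJ)/def2-TZVP, 38.1 kcal/mol at ωB97M-V/def2-TZVP and 41.0 kcal/mol at ωB97X-D/6-311+G(d,p).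

B: Now the other end of the step, the product with both oxygens on S2. What does each level give for it, in the same order?

A: The step carries a reaction energy that comes to 3.3 kcal/mol between the reactant and the product, each at its lowest located minimum, in electronic energy at B3LYP-D3(BJ)/def2-SVP in the gas phase. Beside it stands a reaction energy that comes to -0.2 kcal/mol between the reactant and the product, each at its lowest located minimum, in electronic energy at B3LYP/6-31G(d)//B3LYP-D3(BJ)/def2-SVP in the gas phase. Next comes a reaction energy that comes to 0.9 kcal/mol between the reactant and the product, each at its lowest located minimum, in electronic energy at M06-2X/6-311+G(d,p)//B3LYP-D3(BJ)/def2-SVP in the gas phase. Then comes a reaction energy that comes to -14.2 kcal/mol between the reactant and the product, each at its lowest located minimum, in electronic energy at PBE0-D3(BJ)/def2-TZVP//B3LYP-D3(BJ)/def2-SVP in the gas phase. After that stands a reaction energy that comes to -10.9 kcal/mol between the reactant and the product, each at its lowest located minimum, in electronic energy at ωB97M-V/def2-TZVP//B3LYP-D3(BJ)/def2-SVP in the gas phase. The series closes with a reaction energy that comes to -2.4 kcal/mol between the reactant and the product, each at its lowest located minimum, in electronic energy at ωB97X-D/6-311+G(d,p)//B3LYP-D3(BJ)/def2-SVP in the gas phase.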